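Two bonds have to be made in `Cl[C:2]1=[CH:4]C[CH:8]=[CH:1]1.CC/[CH:6]=[N:9]/C>>CC[C@@H:6]1[C@H:4]2C[C@H:8]([CH:1]=[C:2]2Cl)[N:9]1C`: C4-C6 forms and C8-N9 forms. Three drawn double bonds change in the same step: C4-C2 drops to a single bond, C1-C8 drops to a single bond and C6-N9 drops to a single bond, while C2-C1 rises to a double bond. The five-membered ring of `Cl[C:2]1=[CH:4]C[CH:8]=[CH:1]1` supplies the four carbons C4, C2, C1 and C8, with the chlorine on C2 and a methylene group between C4 and C8. The partner `CC/[CH:6]=[N:9]/C` supplies C6, which bears the ethyl group, and N9, which bears the methyl group. In the product `CC[C@@H:6]1[C@H:4]2C[C@H:8]([CH:1]=[C:2]2Cl)[N:9]1C` that methylene group stands as a bridge between C4 and C8, and the chlorine stays on C2. As drawn, from left to right, this step is a hetero-Diels-Alder reaction of a diene with a heterodienophile.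

The saddle point and the minima on both sides were optimised at B3LYP-D3(BJ)/def2-SVP. At that saddle point the reacting atoms form a ring of six atoms, and its shape is endo, with ethyl as the reference group. What height does the barrier have, what is the reaction energy, and how far does each number differ from level to level? Here the level is B3LYP-D3(BJ)/def2-SVP in the gas phase, energies are told in electronic energy and a barrier is measured from the separated molecules, save where something else is named. The calculation assigns the step a 21.7 kcal/mol barrier in electronic energy above the separated molecules at B3LYP-D3(BJ)/def2-SVP in the gas phase. For the two sides it returns a reaction energy of -15.7 kcal/mol in electronic energy between the separate, relaxed molecules of the two sides at B3LYP-D3(BJ)/def2-SVP in the gas phase.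

What do single points on these structures give at the other levels, taken one basis set after another? The first single point yields a 23.0 kcal/mol barrier in electronic energy above the separated molecules at M06-2X/6-31G(d)//B3LYP-D3(BJ)/def2-SVP in the gas phase. Its figure for the two sides is a reaction energy of -20.0 kcal/mol in electronic energy between the separate, relaxed molecules of the two sides at M06-2X/6-31G(d)//B3LYP-D3(BJ)/def2-SVP in the gas phase. From B3LYP-D3(BJ)/def2-SVP to M06-2X/6-31G(d)//B3LYP-D3(BJ)/def2-SVP the barrier, counted from the separated molecules, rises by 1.3 kcal/mol; both barriers are in electronic energy in the gas phase. The second single point yields a 24.6 kcal/mol barrier in electronic energy above the separated molecules at M06-2X/6-311+G(d,p)//B3LYP-D3(BJ)/def2-SVP in the gas phase. Beside it stands a reaction energy of -17.0 kcal/mol in electronic energy between the separate, relaxed molecules of the two sides at M06-2X/6-311+G(d,p)//B3LYP-D3(BJ)/def2-SVP in the gas phase. From B3LYP-D3(BJ)/def2-SVP to M06-2X/6-311+G(d,p)//B3LYP-D3(BJ)/def2-SVP the barrier, counted from the separated molecules, rises by 2.9 kcal/mol; both barriers are in electronic energy in the gas phase. The third single point yields a 26.7 kcal/mol barrier in electronic energy above the separated molecules at M06-2X/def2-TZVP//B3LYP-D3(BJ)/def2-SVP in the gas phase. For the two sides it comes with a reaction energy of -14.5 kcal/mol in electronic energy between the separate, relaxed molecules of the two sides at M06-2X/def2-TZVP//B3LYP-D3(BJ)/def2-SVP in the gas phase. From B3LYP-D3(BJ)/def2-SVP to M06-2X/def2-TZVP//B3LYP-D3(BJ)/def2-SVP the barrier, counted from the separated molecules, rises by 5.0 kcal/mol; both barriers are in electronic energy in the gas phase.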